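One bond has to break in `O=[C:1]1[CH:6]=[C:8](Cl)[C@@H:7]1C1CC1>>O=[C:1]=[CH:6]/[C:8](Cl)=[CH:7]/C1CC1`, and that is C1-C7; none forms between atoms that were apart. Three bonds change their order as well: C1-C6 rises to a double bond, C8-C7 rises to a double bond, and C6-C8 drops to a single bond.

Look at the reactant the way you look at a starting material on the shelf. It is a four-membered ring of carbons. C1 is the carbonyl carbon, C6 carries one hydrogen and a double bond to C8, C8 carries the chlorine, and C7 carries one hydrogen and the cyclopropyl group and ties the ring back to C1. C7 is also the one stereocentre in the molecule.

Cut C1-C7 and the ring is open, so the four carbons now run in a chain: C1, C6, C8, C7. C1 stays bonded to its oxygen and takes a double bond to C6, so that end of the chain is a ketene. At the other end, C7 carries a double bond to C8 and stops being a stereocentre. The product is drawn with C6 and the cyclopropyl group on opposite sides of that double bond, which leaves the chlorine on C8 on the same side as the cyclopropyl group. The three carbons of the cyclopropyl group appear in no bond change, and the chlorine stays on C8.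

How high is the barrier to opening this ring?

No structure was relaxed in a solvent: each number there rests on single points at the gas-phase geometries and is set against the gas phase; energies are electronic, at B3LYP-D3(BJ)/def2-SVP, the barrier counted from the minimum at the reactant end of the path; 0.5 kcal/mol or less counts as about the same. The calculation gives this ring opening a barrier of 21.6 kcal/mol in the gas phase. C1 is the atom with the carbonyl oxygen on both sides of the arrow. Acetonitrile raises the barrier by 1.4 kcal/mol in the conductor-like model and raises it by 1.7 kcal/mol in SMD. C7 carries the cyclopropyl group on both sides of the arrow. Toluene raises the barrier by 0.8 kcal/mol in the conductor-like model and raises it by 1.1 kcal/mol in SMD. The ring of the reactant is gone in the product, which is an open chain. Acetonitrile leaves the barrier 0.6 kcal/mol above where toluene leaves it, both in the conductor-like model. Charges are IAO charges. The labelled atoms are C1, C6, C7 and C8, the carbons of the ring as drawn in the reactant, and at them C1-C7 breaks, C1-C6 and C8-C7 each rise to a double bond, and C6-C8 drops to a single bond. The labelled atoms bear 0.16 e more charge, whatever its sign, at the transition state than at the reactant end of the path. Of every 100 steps computed alike whose labelled atoms bear over 0.10 e more charge, signs aside, at the transition state, acetonitrile in the conductor-like model lowers the barrier in 64, leaves it about the same in 20 and raises it in 16: this step is one of the 16 with the higher barrier; in SMD acetonitrile raises this step's barrier.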